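We begin with the board and the forecaster's first thought: on seeing `C/[N:4]=[N+:8](\C)[N-:1]C(=O)CC#N.C[C:3]#[CH:6]>>C[N:4]1[N:8](C)[N:1](C(=O)CC#N)[CH:6]=[C:3]1C`, the forecaster pictured a three-nitrogen dipole meeting a simple alkyne. The step drawn here, read from left to right, is a 1,3-dipolar cycloaddition of an azimine to an alkyne. To fix our names, partner A is `C/[N:4]=[N+:8](\C)[N-:1]C(=O)CC#N`, which bears N1, N4 and N8, and partner B is `[CH:6]#[C:3]C`, which bears C3 and C6. Reading the drawing, we see N1 carrying the cyanoacetyl group, N4 and N8 each carrying a methyl group, and C3 carrying the methyl group of the alkyne, while C6 keeps its hydrogen. Two bonds form, N4-C3 and N1-C6, and they close a five-membered ring that keeps a double bond between C3 and C6, while the N4-N8 double bond drops to a single bond.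

The forecaster reasoned that the substituents should make the two new bonds unequal. It reasoned that the cyanoacetyl group should pull the negative charge of N1 into the carbonyl and leave that terminus less nucleophilic. It argued that N4 should be the more nucleophilic end, with only a methyl group on it. The forecaster pictured C6 as the open terminal carbon and C3 as the carbon encumbered by its methyl group. The forecaster concluded that this pairing should leave N4-C3 the longer partial bond at the transition state and N1-C6 the shorter one.

For the barrier, the forecaster reasoned that a three-nitrogen dipole and an alkyne with no activating group should face a cost in free energy. It expected that cost to include the bending of the linear alkyne and the freedom lost from the complex onward. It expected ring formation to be strongly exothermic, with two pi bonds traded for two sigma bonds. The forecaster concluded that the transition state should stand at a central position on the path.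

Now we turn to the optimised saddle point and take the bonds one at a time. The calculation has N4-C3 measuring 2.17 Å at the transition state. The forecast of 2.32 Å for N4-C3 came out 0.15 Å too long, which counts as a hit. The other terminus of the dipole shows N1-C6 measuring 2.12 Å. For this bond, the forecast of 2.20 Å for N1-C6 came out 0.08 Å too long, which counts as a hit. We look down the path to the finished ring, where we read N4-C3 measuring 1.41 Å at the product end of the path and N1-C6 measuring 1.43 Å.

For the next question we need our terms: by bond order is meant the Wiberg bond order in the IAO basis, by charge the IAO charge, at B3LYP-D3(BJ)/def2-SVP. The forming bonds show a bond order of 0.34 for N4-C3 at the transition state and a bond order of 0.33 for N1-C6. Inside the dipole we have a bond order of 1.33 for N4-N8 and a bond order of 1.22 for N8-N1. The alkyne carbons carry a bond order of 2.46 for C3-C6. On average the two forming bonds stand at 31% of their change in bond order. At the transition state, N1-C6 and N4-C3 are about equally far along, and the step runs with a synchronicity of 0.98 at the transition state. The path has a single stage. The blind forecast that the transition state would be central does not hold: the transition state is early.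

Now the energies, and here we fix the convention: barriers are counted from the complex of the two partners; unless something else is named they are given in free energy (harmonic, 1 atm), in the gas phase, at ωB97M-V/def2-TZVP//B3LYP-D3(BJ)/def2-SVP. For the step as a whole we have a reaction energy in free energy (harmonic, 1 atm) between the minima at the two ends of the path at ωB97M-V/def2-TZVP//B3LYP-D3(BJ)/def2-SVP in the gas phase that comes to -43.4 kcal/mol. On the frontier orbitals, the gap from the HOMO of partner B to the LUMO of partner A at B3LYP-D3(BJ)/def2-SVP, 5.1 eV, is smaller than the gap from the HOMO of partner A to the LUMO of partner B at B3LYP-D3(BJ)/def2-SVP, 8.2 eV. What does it cost to bend each partner into its saddle-point shape, and what comes back when they meet? The 11.0 kcal/mol of electronic energy to distort partner A, the 10.5 kcal/mol of electronic energy to distort partner B and the electronic interaction energy of -13.6 kcal/mol between them add up to the barrier of 7.9 kcal/mol in electronic energy above the separated molecules at B3LYP-D3(BJ)/def2-SVP in the gas phase. The height we came for is a barrier in free energy (harmonic, 1 atm) above the complex of the two partners at ωB97M-V/def2-TZVP//B3LYP-D3(BJ)/def2-SVP in the gas phase that comes to 22.2 kcal/mol. The blind forecast of 27.0 kcal/mol for the barrier in free energy (harmonic, 1 atm) above the complex of the two partners at ωB97M-V/def2-TZVP//B3LYP-D3(BJ)/def2-SVP in the gas phase came out 4.8 kcal/mol too high.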